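The question is how high the barrier of the step below is and how long its changing bonds are at the transition state. The step as drawn is `COc1ccc([C@@](c2cccnc2)(c2cc3ccc(OC)cc3o2)[OH:1])cc1.CC(C)[C:5](=O)[n+:8]1ccc(N2CCCC2)cc1.CC(=O)[O-:9]>>COc1ccc([C@@](c2cccnc2)(c2cc3ccc(OC)cc3o2)[O:1][C:5](=O)C(C)C)cc1.CC(=O)[OH:9].c1c[n:8]ccc1N1CCCC1`. The substrate is a tertiary alcohol: O1 bears H1, and the carbon on O1 carries a methoxyphenyl ring, a pyridine ring and a methoxybenzofuran ring. In the isobutyryl pyrrolidinopyridinium, the carbonyl carbon C5 is bonded to the ring nitrogen N8, which bears the positive charge, and a pyrrolidine ring stands on the ring carbon para to N8. The acetate bears its negative charge on O9. Between the two sides, O1-C5 forms, H1-O9 forms, C5-N8 breaks and O1-H1 breaks. In kind, the step is an acyl transfer from an acyl pyridinium ion to an alcohol, with a carboxylate taking the proton.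

The forecaster had the structures, the changing bonds, the method and the questions, and no number. It reasoned that the pyrrolidino group would make C5 less electrophilic. The forecaster argued that the isobutyryl branch and the three ring groups would obstruct the approach of O1, and it judged this the main contribution to the barrier. The forecaster thought that neutralising the charges would help considerably. It expected a barrier above that of a simple alcohol. For the geometry, the forecaster reasoned that acetate would be a strong base in the gas phase. It argued that O1 would become a good nucleophile only once its proton was largely removed. The proton should therefore be well advanced towards O9 at the saddle point. The forecaster expected the same obstruction to keep O1-C5 long compared with a finished ester linkage.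

Energies and coordinates rest on the neural network potential OrbMol v2. The potential imitates ωB97M-V with def2-TZVPD. The electronic energies were corrected by a small network taught on related steps at the potential's target DFT level. Energies are gas-phase electronic energy, counted from the path's first minimum; at the reactant end the molecules form a single complex.

How high is the step? The calculation arrives at a barrier that comes to 17.6 kcal/mol, and the blind guess of 15.0 kcal/mol for the barrier ended up 2.6 kcal/mol too low. Beside it stands a -15.0 kcal/mol reaction energy from the first minimum to the last, with the products still together as one complex. The start is one located arrangement of the partners, in one conformer, which need not be the lowest.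

Next come the two bonds that break. The reactants have C5-N8 of length 1.47 Å at the reactant end and O1-H1 measuring 1.00 Å at the path's start. The optimised saddle point has C5-N8 at 1.54 Å at the transition state and O1-H1 measuring 1.57 Å at the transition state. GFN2-xTB provided the bond orders, of Wiberg's kind. This geometry gives the same pair a bond order of 0.80 for C5-N8 at the transition state and a bond order of 0.12 for O1-H1.

For the bonds that form, the product supplies the reference, with O1-C5 at 1.35 Å at the path's product end and H1-O9 measuring 1.02 Å at the path's product end. The new ester bond carries a bond order of 0.37 for O1-C5 in the transition state. The computed structure places O1-C5 measuring 1.95 Å at the saddle point, and the forecast of 1.75 Å for O1-C5 came out 0.20 Å too short. For the proton, a bond order of 0.70 for H1-O9 goes with H1-O9 measuring 1.03 Å at the transition state; the guess of 1.12 Å for H1-O9 ended up 0.09 Å too long. Zero-point energy is not part of the electronic energies, and a hydrogen moves in this step. Not drawn is a hydrogen bond at the end, from the former H1 to N8. The path ends with the pyridine off the carbon, and a shallow adduct in between cannot be ruled out at the reference level.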